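I start with what is drawn. The azide is `N#CC[N:5]=[N+:2]=[N-:8]`. N5 carries a methylene group, and that methylene carries a cyano group. N2 is the middle nitrogen with the formal positive charge. N8 is the terminal nitrogen with the formal negative charge. The alkyne is `c1csc([C:9]#[CH:6])c1`. C9 is the alkyne carbon attached to the thiophene ring, at the ring carbon next to sulfur. C6 is the terminal alkyne carbon and carries a hydrogen.

Now the product, `N#CC[n:5]1[n:2][n:8][cH:6][c:9]1-c1cccs1`. I trace its new ring: N5, N2, N8, C6, C9, and back to N5. That is a five-membered ring. I commit to the pairing. The substituted nitrogen meets the substituted carbon, so N5-C9 forms. The terminal nitrogen meets the terminal carbon, so N8-C6 forms. The thienyl group and the cyanomethyl group end up on neighbouring ring atoms. The formal charges on N2 and N8 are gone in the product.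

My questions are these. Does the path run through an intermediate? Where on the path does the transition state lie? How high is the climb? How long are the two new bonds near the top, and how long at the end?

I fix the conventions and move on. For what I mean by a bond order, bond orders are Wiberg bond orders in the IAO basis. For the numbers in kcal/mol, energies are given in electronic energy at B3LYP-D3(BJ)/def2-SVP in the gas phase, unless something else is named, and a barrier is counted from the complex of the two partners.

The question of an intermediate comes up at once, and the calculation finds that the path runs in one stage. One saddle point, then. The reacting atoms form a ring of five atoms there.

Where is it? In the computed path, the transition state lies at 28% of the stretch of the path in which the bonds change. I also note that judged by how far the bond changes have come, the transition state is early.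

I want a look at the two contacts close to that place. I watch the distance from N5 to C9 and the distance from N8 to C6. 24% into the stretch of the path in which the bonds change, the electronic energy at B3LYP-D3(BJ)/def2-SVP in the gas phase stands at 19.3 kcal/mol above the complex of the two partners; N5-C9 is 2.29 Å long (bond order 0.20), N8-C6 is 2.17 Å long (0.28).

Now the height of the climb itself. The saddle point stands for a 19.5 kcal/mol barrier in electronic energy above the complex of the two partners at B3LYP-D3(BJ)/def2-SVP in the gas phase. A second energy evaluation on the same geometry yields a 23.8 kcal/mol barrier in electronic energy above the complex of the two partners at ωB97M-V/def2-TZVP//B3LYP-D3(BJ)/def2-SVP in the gas phase.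

How far along does each new bond reach its midpoint? For one of them, N8-C6 is half changed at 49% of the stretch of the path in which the bonds change. For the other, N5-C9 is half changed at 58% of that stretch.

What remains is the product end. I look at the same two distances again, now as ring bonds of the triazole, and at the energy beside them. 100% into the stretch of the path in which the bonds change, the electronic energy at B3LYP-D3(BJ)/def2-SVP in the gas phase stands at 54.9 kcal/mol below the complex of the two partners; N5-C9 is 1.44 Å long (bond order 1.15), N8-C6 is 1.38 Å long (1.30).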